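A: The forecaster thought of a closed loop on seeing `C[CH2:3][CH2:1][CH:2](C)[CH3:9]`. Six reacting atoms, H3, C3, C1, C2, C9 and H9, can be traced round as a ring.

B: Take me through the bonds as drawn.

A: C1-C2 breaks in the middle of the chain. C3-H3 breaks on one side of it. C9-H9 breaks on the other side, at a methyl carbon. H3-H9 forms, and that gives dihydrogen. The carbon pieces left over are two molecules of `C=CC`.

B: And the double bonds of the two alkenes?

A: C3-C1 rises to a double bond. C2-C9 rises to a double bond. The whole step reads `C[CH2:3][CH2:1][CH:2](C)[CH3:9]>>C[CH:3]=[CH2:1].C[CH:2]=[CH2:9].[H][H]`.

B: What did the forecaster make of the energy balance?

A: The forecaster reasoned that three sigma bonds are given up for one bond between hydrogens and two pi bonds. It reasoned that the products should therefore lie above the alkane. The transition state of such a step should resemble the products, so the forecaster expected it to be late. The central carbon-carbon bond was expected to be stretched a good way.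

B: Did it expect any help from the substituents?

A: The forecaster argued that the methyl groups on C3 and C2 could support the developing pi bonds only slightly. It reasoned that an alkane would offer no lone pair and no pi system to assist.

B: Where would that put the barrier?

A: The forecaster expected a very high one. It guessed a value somewhat under the cost of simply splitting the carbon-carbon bond into two radicals.

B: Now the calculation. What does the ring look like at the saddle point?

A: The calculation gives H3-H9 at 0.90 Å and C3-H3 at 1.58 Å and C1-C2 at 2.40 Å and C9-H9 at 1.56 Å at the transition state. For reference, the alkane begins with C1-C2 measuring 1.54 Å at the reactant end of the path and C9-H9 measuring 1.10 Å.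

B: How far have the bonds changed in electronic terms?

A: One convention is needed here: bond orders are Wiberg bond orders in the IAO basis and charges are IAO charges, at B3LYP-D3(BJ)/def2-SVP. With that, the calculation finds that on average the four forming and breaking bonds stand at 66% of their change in bond order at the transition state. Among the three breaking bonds, at the transition state, C3-H3, C1-C2 and C9-H9 are about equally far along.

B: What of the new bond between the hydrogens?

A: The calculation gives H3-H9 with a bond order of 0.58 at the transition state. The two alkene bonds appear as C3-C1 with a bond order of 1.58 and C2-C9 with a bond order of 1.56.

B: Is there any staging along the path?

A: The calculation finds that along the path the bonds change in one stage. For the two bonds to hydrogen, along the path C3-H3 and C9-H9 change together.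

B: Does charge build up anywhere on the departing hydrogens?

A: The calculation gives H3 with a charge of 0.02 e at the transition state and H9 with a charge of 0.04 e.

B: Then the energies. What is the convention?

A: For these, what follows is electronic energy at ωB97M-V/def2-TZVP on geometries from B3LYP-D3(BJ)/def2-SVP in the gas phase wherever nothing else is named, with each barrier counted from the minimum at the reactant end of the path. The calculation gives a reaction energy of 56.7 kcal/mol in electronic energy between the minima at the two ends of the path at ωB97M-V/def2-TZVP//B3LYP-D3(BJ)/def2-SVP in the gas phase.

B: How high is the climb?

A: The calculation gives a barrier of 98.3 kcal/mol in electronic energy above the minimum at the reactant end of the path at ωB97M-V/def2-TZVP//B3LYP-D3(BJ)/def2-SVP in the gas phase.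

B: Go through the guesses one at a time. The height to begin with.

A: On the height, the blind forecast of 90.0 kcal/mol for the barrier in electronic energy above the minimum at the reactant end of the path at ωB97M-V/def2-TZVP//B3LYP-D3(BJ)/def2-SVP in the gas phase came out 8.3 kcal/mol too low.

B: The character of the saddle point?

A: On that, the blind forecast that the transition state would be late holds: this is a late transition state.

B: The central bond?

A: For its length, the blind forecast of 2.20 Å for C1-C2 at the transition state came out 0.20 Å too short.

B: And the bond from the methyl carbon to its hydrogen?

A: There, the forecast of 1.45 Å for C9-H9 came out 0.11 Å too short, which counts as a hit.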